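`CC(=O)/[CH:4]=[N+:8](/C)[O-:9].CC(C)(C)[C:5]#[CH:1]`

How high is the barrier of this step, when one saddle point can be quoted as several different numbers?

Start with the ring of five atoms in which the bonds change, C4, N8, O9, C1 and C5, as they stand in `CC(=O)/[CH:4]=[N+:8](/C)[O-:9].CC(C)(C)[C:5]#[CH:1]>>CC(=O)[C@@H:4]1[N:8](C)[O:9][CH:1]=[C:5]1C(C)(C)C`. As drawn, from left to right, this step is a 1,3-dipolar cycloaddition of a nitrone to an alkyne. C4 carries the carbonyl group that takes no part in the ring, N8 carries a methyl group and the formal positive charge, and O9 carries the formal negative charge. At the other partner, C5 bears the tert-butyl group and C1 bears a hydrogen. Two new bonds appear, as C4-C5 forms and O9-C1 forms. C4-N8 drops to a single bond, and the triple bond C5-C1 ends as a double bond in the ring.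

So what does it cost to reach the saddle point, and what happens to that figure as we change the kind of energy? We need a convention for the answer: unless something else is named, barriers are counted from the separated molecules and given in electronic energy, in the gas phase, at ωB97M-V/def2-TZVP//B3LYP-D3(BJ)/def2-SVP. On that footing, the calculation places the saddle point at a barrier of 13.7 kcal/mol at ωB97M-V/def2-TZVP//B3LYP-D3(BJ)/def2-SVP in the gas phase, in electronic energy, above the separated molecules.

Now take the next kind of energy along the way. With the vibrations at their zero point, the computed climb is a barrier of 15.0 kcal/mol at ωB97M-V/def2-TZVP//B3LYP-D3(BJ)/def2-SVP in the gas phase, in electronic energy with zero-point energy, above the separated molecules.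

The enthalpy of activation is the heat taken up at constant pressure in going from the separated molecules to the saddle point, thermal motion of the molecules included. Here we find a barrier of 14.3 kcal/mol at ωB97M-V/def2-TZVP//B3LYP-D3(BJ)/def2-SVP in the gas phase, in enthalpy, above the separated molecules. For the same comparison at the geometry level, at B3LYP-D3(BJ)/def2-SVP in the gas phase, enthalpy in place of electronic energy moves the barrier, counted from the separated molecules, by 0.6 kcal/mol: the two values count as about the same.

What does free energy make of the same saddle point? The calculation arrives at a barrier of 28.0 kcal/mol at ωB97M-V/def2-TZVP//B3LYP-D3(BJ)/def2-SVP in the gas phase, in free energy (harmonic, 1 atm), above the separated molecules. Seen at the geometry level, at B3LYP-D3(BJ)/def2-SVP in the gas phase, free energy (harmonic, 1 atm) in place of electronic energy raises the barrier, counted from the separated molecules, by 14.3 kcal/mol.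

How much hangs on the treatment of the low modes? Treated after Grimme, they give a barrier of 28.4 kcal/mol at ωB97M-V/def2-TZVP//B3LYP-D3(BJ)/def2-SVP in the gas phase, in free energy (low modes after Grimme, 1 atm), above the separated molecules.

The standard state is the remaining choice. The harmonic treatment now gives a barrier of 26.1 kcal/mol at ωB97M-V/def2-TZVP//B3LYP-D3(BJ)/def2-SVP in the gas phase, in free energy (harmonic, 1 M), above the separated molecules. The treatment after Grimme gives a barrier of 26.5 kcal/mol at ωB97M-V/def2-TZVP//B3LYP-D3(BJ)/def2-SVP in the gas phase, in free energy (low modes after Grimme, 1 M), above the separated molecules.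

And where does the step lead?

The path shows a -41.4 kcal/mol reaction energy at ωB97M-V/def2-TZVP//B3LYP-D3(BJ)/def2-SVP in the gas phase, in electronic energy, between the minima at the two ends of the path.

The step has a -37.2 kcal/mol reaction energy at B3LYP-D3(BJ)/def2-SVP in the gas phase, in electronic energy, between the minima at the two ends of the path.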